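Let us begin with the starting molecule as it is drawn, `C=CC(C)[C-]=[NH2+]`, or with its labels, `C[CH:3]([C-:7]=[NH2+:8])[CH:9]=[CH2:2]`. What do you see? C3 is a carbon with four single bonds: one to a methyl group, one to the vinyl group at C9, one to the hydrogen H3 and one to C7. C7 is the unusual atom. It has two neighbours, C3 and N8, it carries the formal negative charge, and it is drawn with a double bond to N8. N8 carries the formal positive charge and two hydrogens. Which hydrogen stands next door to C7? It is H3, on C3. In step 1 C7-H3 forms and C3-H3 breaks.

What molecule does that give? It gives `C=C/C(C)=C/N`, with labels `C/[C:3](=[CH:7]\[NH2:8])[CH:9]=[CH2:2]`. Set it beside the reactant. The former H3 now stands on C7. C3-C7 rises to a double bond, and N8-C7 drops to a single bond. Both formal charges are gone, and N8 is the nitrogen of a plain amino group. The double bond at C3 is neighbour to the vinyl double bond, with one single bond between them. You are looking at a diene whose carbon chain reads C7, C3, C9, C2. No atom has been added or taken away: there is one molecule on each side.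

And the picture between the two sides? At the saddle point C3, H3 and C7 form a ring of three atoms, and N8 lies outside it. How high does that saddle point lie?

At B3LYP-D3/TZVP in the gas phase, all energies are electronic energies, without zero-point or thermal corrections; a barrier counts from the molecule before its step, optimised on its own. The RGD1 data set reports no path followed from any of these saddle points at a DFT level: it tied each to its reaction by a trained classifier; the energies, at B3LYP-D3/TZVP, are the set's; the bond orders and charges, at B3LYP-D3(BJ)/def2-SVP on its geometries, are ours.

For this hydrogen transfer the calculation finds a barrier of 27.5 kcal/mol for step 1. Beside it stands a reaction energy of -39.3 kcal/mol for step 1. For the way back you read a reverse barrier of 66.9 kcal/mol for step 1.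

To read the saddle point itself you need one convention: charges are IAO charges and bond orders are Wiberg bond orders in the IAO basis, at B3LYP-D3(BJ)/def2-SVP on the data set's geometries. How is this hydrogen held between its two carbons? The optimised structure has C7-H3 at 1.30 Å and C3-H3 at 1.35 Å at the saddle point of step 1. The two bonds to H3 show a C7-H3 bond order of 0.47 and a C3-H3 bond order of 0.42. And the frame of heavy atoms? There you find a C3-C7 bond order of 1.35 and an N8-C7 bond order of 1.34.

Which of several like atoms carries a label into the next step is our convention, no finding; otherwise an atom keeps its label throughout.

Now take the diene as the reactant of the second step. Its chain has two terminal carbons. One is C7, which bears the former H3 and the amino group. Its counterpart is C2, the methylene carbon of the vinyl group. In step 2 C7-C2 forms.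

What does a bond between the two termini of a four-carbon chain make? It makes a four-membered ring. The product is `CC1=CC[C@@H]1N`, with labels `C[C:3]1=[CH:9][CH2:2][C@@H:7]1[NH2:8]`. Read the ring bond by bond. C3-C7 drops to a single bond, C3-C9 rises to a double bond, and C9-C2 drops to a single bond. The one double bond of the ring lies between C9 and C3, and C3 bears the methyl group. C7 has four single bonds, to C3, C2, the former H3 and N8, and it is drawn as a stereocentre. C2 bears two hydrogens in the reactant and in the product alike.

At the saddle point of this step the reacting atoms C7, C3, C9 and C2 form a ring of four atoms. How far apart are the two termini there? In the computed geometry you meet C7-C2 at 2.13 Å at the saddle point of step 2, with a C7-C2 bond order of 0.55. Around the other three sides of the ring stand a C3-C7 bond order of 1.21, a C3-C9 bond order of 1.61 and a C9-C2 bond order of 1.31.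

What does the ring closure cost? It has a barrier of 39.9 kcal/mol for step 2. With it comes a reaction energy of 17.5 kcal/mol for step 2. Opening the ring has a reverse barrier of 22.4 kcal/mol for step 2.

You have now seen all three structures. What may be said of the two steps laid side by side?

We have joined these steps, which the data set holds as separate entries: one entry's product is the next entry's reactant, and its energies in the two entries agree within 0.05 kcal/mol. The numbers do not say that a molecule would take this road.

From the first structure to the last, by the labels: C7-H3 and C7-C2 are there at the end and were not at the start; C3-H3 was there at the start and is not at the end.

How is a height on this road made? Take the second saddle point as your worked case: the product of step 1 lies 39.3 kcal/mol below the starting molecule; step 2's barrier is 39.9 kcal/mol; so its saddle point lies 0.6 kcal/mol above the starting molecule. Where is the top of the chain? The highest point of this chain is the saddle point of step 1, 27.5 kcal/mol above the starting molecule. And where does the ring compound stand? This chain ends 21.8 kcal/mol below the starting molecule. Which of the two steps has the largest barrier? Step 2 has the largest barrier, 39.9 kcal/mol, which is also the largest rise to any later saddle point: judged by electronic energy, it is the slowest step of this chain. The slowest step of this chain is not its highest point: step 2 has the largest barrier, and the highest point is the saddle point of step 1.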